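A blind forecaster had the reaction as drawn, `[CH2:8]=[NH+:2][CH2-:9].C[C:7]#[C:3]c1ccccc1Cl>>C[C:7]1=[C:3](c2ccccc2Cl)[CH2:9][NH:2][CH2:8]1`, together with the bonds that change, the level and the medium; every number from the calculation stayed hidden from it. The step drawn here, read from left to right, is a 1,3-dipolar cycloaddition of an azomethine ylide to an alkyne. Partner A is `[CH2:8]=[NH+:2][CH2-:9]`, which bears N2, C8 and C9, and partner B is `C[C:7]#[C:3]c1ccccc1Cl`, which bears C3 and C7.

In partner A, N2 stands between the two carbon ends C8 and C9, with a double bond drawn to C8 and a formal negative charge drawn on C9. N2 carries a hydrogen and the formal positive charge. In partner B, the triple bond joins C7, which bears a methyl group, to C3, which bears a benzene ring with a chlorine in the ortho position. Two bonds form, C8-C7 and C9-C3, and a ring of five atoms closes through N2, C8, C7, C3 and C9. C8-N2 drops to a single bond. The product has a double bond between C7 and C3, with the methyl group and the chlorinated ring still in place, and C8 and C9 are methylene carbons on either side of the nitrogen.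

The forecaster reasoned that partner A would be very high in energy as a nucleophile because it had no electron-withdrawing group. The forecaster thought its highest occupied orbital would lie close to the empty orbital of partner B. The forecaster expected ready reaction through an early transition state. Partner B was expected to resist somewhat, since only the aryl ring and no carbonyl group would activate its triple bond. The methyl group on C7 was expected to add a mild cost. From these points the forecaster guessed one figure for the barrier above the weakly bound complex.

The forecaster argued that the ends C8 and C9 were equivalent, and that partner B would set any difference between the two new bonds. Nucleophilic attack should prefer C7 because negative character developing on C3 would spread into the chlorinated ring. The forecaster reasoned too that the ortho chlorine would get in the way around C3. On that reasoning the forecaster guessed a shorter distance for C8-C7 than for C9-C3. It expected both distances to be long in a transition state lying early on the path, with both partners close to their isolated geometries.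

The setting, unless another is named: free energy (harmonic, 1 M), ωB97M-V/def2-TZVP//B3LYP-D3(BJ)/def2-SVP, the gas phase, with a barrier measured from the complex of the two partners. How do the frontier orbitals of the two partners stand to each other? In the calculation, the HOMO of partner A at -4.3 eV at B3LYP-D3(BJ)/def2-SVP faces the LUMO of partner B at -1.1 eV at B3LYP-D3(BJ)/def2-SVP. The gap from the HOMO of partner A to the LUMO of partner B at B3LYP-D3(BJ)/def2-SVP, 3.2 eV, is smaller than the gap from the HOMO of partner B to the LUMO of partner A at B3LYP-D3(BJ)/def2-SVP, 6.4 eV.

What does it take to bring each partner into shape for the saddle point? The electronic distortion energy of partner A at B3LYP-D3(BJ)/def2-SVP in the gas phase, 4.7 kcal/mol, is smaller than that of partner B, 6.9 kcal/mol. Against that cost stands an electronic interaction energy of -13.8 kcal/mol between the two distorted partners at the transition state at B3LYP-D3(BJ)/def2-SVP in the gas phase.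

How high is the step itself? The calculation arrives at a barrier of 11.2 kcal/mol in free energy (harmonic, 1 M) above the complex of the two partners at ωB97M-V/def2-TZVP//B3LYP-D3(BJ)/def2-SVP in the gas phase. The blind forecast of 14.0 kcal/mol for the barrier in free energy (harmonic, 1 M) above the complex of the two partners at ωB97M-V/def2-TZVP//B3LYP-D3(BJ)/def2-SVP in the gas phase turned out 2.8 kcal/mol too high. The whole step carries a -70.2 kcal/mol reaction energy in free energy (harmonic, 1 M) between the minima at the two ends of the path at ωB97M-V/def2-TZVP//B3LYP-D3(BJ)/def2-SVP in the gas phase.

How far apart are the reacting carbons at the saddle point? The optimised structure has C8-C7 measuring 2.41 Å at the transition state. The forecast of 2.15 Å for C8-C7 turned out 0.26 Å too short. The second forming bond appears as C9-C3 measuring 2.60 Å. The forecast of 2.35 Å for C9-C3 turned out 0.25 Å too short. The two new bonds then close in the product, with C8-C7 measuring 1.52 Å at the product end of the path and C9-C3 measuring 1.53 Å.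

The electronic side of the saddle point comes next. The bond orders are of Wiberg's kind, in the IAO basis and the charges are IAO charges, at B3LYP-D3(BJ)/def2-SVP. Along the path the bonds change in one stage. The forming bonds show C8-C7 with a bond order of 0.23 at the transition state and C9-C3 with a bond order of 0.16. The bonds already present in the partners stand at C8-N2 with a bond order of 1.33, C7-C3 with a bond order of 2.51 and N2-C9 with a bond order of 1.40. Between the partners, partner A has given up 0.18 e of charge at the transition state, and partner B has taken up 0.18 e of charge at the transition state.

Where on the path does the saddle point lie? The two forming bonds have made 19% of their change in bond order on average at the transition state. The blind forecast that the transition state would be early holds: the transition state is early.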